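The drawing settles which bonds are at stake: `c1ccc(/[CH:2]=[CH:8]/[CH:6]=[CH:9]\[CH:1]=[CH:11]/[CH:3]=[CH2:5])cc1>>c1ccc([C@@H:2]2[CH2:5]\[CH:3]=[CH:11]/[CH:1]=[CH:9]\[CH:6]=[CH:8]/2)cc1`. C5-C2 is the new bond, joining the methylene end of the chain to the carbon that bears the phenyl group. C3-C11, C1-C9 and C6-C8 each rise to a double bond, while C5-C3, C11-C1, C9-C6 and C8-C2 each drop to a single bond. No bond breaks outright, and the product is an eight-membered ring that carries the phenyl group. The phenyl ring itself is drawn alike on both sides.

The step drawn here, read from left to right, is an 8 pi electrocyclic ring closure of an octatetraene. The full barrier would be counted from the lowest conformer of the tetraene; the reactant end of the computed path is a coiled form of the chain that lies above that conformer, so a height counted from that end, like the one given below, is smaller and is not the full barrier of the reaction.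

The two ends of the new bond are different carbons. C5 carries two hydrogens, and C2 carries one hydrogen and the phenyl group. That leaves several open questions. How long is the new bond at the saddle point? How far has it come there, and where do the bonds along the chain stand? What happens to the charge on the two carbons that meet?

Start with the length of the new bond. The optimised structure has C5-C2 measuring 2.26 Å at the transition state, on the way to C5-C2 measuring 1.54 Å at the product end of the path.

To follow how far each bond has moved, note that by bond order is meant the Wiberg bond order in the IAO basis, by charge the IAO charge, at B3LYP-D3(BJ)/def2-SVP. The new bond reaches a C5-C2 bond order of 0.33 at the transition state, and C5-C2 has made 30% of its change in bond order. Where does this point lie between the two ends of the path? This is an early transition state.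

Now the chain. Three of its bonds show a C3-C11 bond order of 1.38 at the transition state, a C1-C9 bond order of 1.39 and a C6-C8 bond order of 1.41. The two ends of the chain show a C5-C3 bond order of 1.50 and a C8-C2 bond order of 1.41. Between them lie a C11-C1 bond order of 1.45 and a C9-C6 bond order of 1.44.

What of the charge on the methylene end and on the carbon with the phenyl group? The open chain starts with a charge of -0.26 e on C5 at the reactant end of the path and a charge of -0.10 e on C2. The saddle point then carries a charge of -0.24 e on C5 at the transition state and a charge of -0.10 e on C2.

How high is the climb to this point, and where does the step end? Here the level is ωB97X-D/def2-SVP//B3LYP-D3(BJ)/def2-SVP in the gas phase, energies are told in enthalpy and a barrier is measured from the minimum at the reactant end of the path, save where something else is named. The calculation gives a barrier of 4.1 kcal/mol at ωB97X-D/def2-SVP//B3LYP-D3(BJ)/def2-SVP in the gas phase, in enthalpy, above the minimum at the reactant end of the path. The computed step ends in the eight-membered ring with a -21.0 kcal/mol reaction energy at ωB97X-D/def2-SVP//B3LYP-D3(BJ)/def2-SVP in the gas phase, in enthalpy, between the minima at the two ends of the path.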